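In `C[C:5]([N+](=O)[O-])=[CH2:3].C[C:9](=[O:8])[O:10][OH:4]>>C[C@:5]1([N+](=O)[O-])[CH2:3][O:4]1.C[C:9]([OH:8])=[O:10]`, the bonds to be made are C3-O4, C5-O4 and H4-O8, and the bonds to be broken are O4-H4 and O4-O10.

As drawn, from left to right, this step is an epoxidation of an alkene by a peracid (the Prilezhaev reaction).

What are the two molecules? The alkene `[CH2:3]=[C:5](C)[N+](=O)[O-]` has its double bond between C3 and C5. C3 is a methylene end, bearing two hydrogens. C5 carries a methyl group and a nitro group and has no hydrogen. The nitrogen of the nitro group bears a formal positive charge, and one of its oxygens a formal negative charge. The peracid `C[C:9](=[O:8])[O:10][OH:4]` is an open chain: a methyl group stands on C9, C9 has a double bond to O8 and a single bond to O10, O10 is bonded to O4, and O4 is bonded to H4.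

Which atoms change partners? O4 starts on O10 and H4 and ends on C3 and C5. H4 leaves O4 and ends on O8, the carbonyl oxygen of the same molecule.

What becomes of the bonds that stay? C3-C5 drops to a single bond. O10-C9 rises to a double bond, and C9-O8 drops to a single bond. The carbonyl oxygen of the peracid is now O10, and O8 is a hydroxyl oxygen.

What is new in the products? The molecule `C[C@:5]1([N+](=O)[O-])[CH2:3][O:4]1` holds a three-membered ring of C3, C5 and O4. C5 now bears the methyl group, the nitro group and both ring neighbours, and it is drawn with one configuration. The peracid has become the acetic acid `CC(=O)O`.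

Gas phase, electronic energies, barriers from the separated molecules; the geometries come from B3LYP-D3(BJ)/def2-SVP. 20.4 kcal/mol at B3LYP/def2-SVP, 16.8 kcal/mol at B3LYP-D3(BJ)/def2-SVP: this step's barrier moves by -3.6 kcal/mol between the two. The 149 steps of its class computed alike show -4.3 kcal/mol in the median for that change, eight of ten between -5.4 kcal/mol and -3.5 kcal/mol: this step lies inside that span. Add the class's median to a barrier at B3LYP/def2-SVP: in eight of ten or more of these steps the sum lay within 1.1 kcal/mol of the barrier at B3LYP-D3(BJ)/def2-SVP; on a next step of the class allow for as much. On this step itself 20.4 kcal/mol with the median added gives 16.1 kcal/mol, 0.7 kcal/mol from the 16.8 kcal/mol at B3LYP-D3(BJ)/def2-SVP: within that allowance. B3LYP-D3(BJ)/def2-SVP puts this step's barrier too low: on the same geometries ωB97M-V/def2-TZVP gives 30.6 kcal/mol.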